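Look at what sits on the reacting atoms in `[H]/N=[CH:1]/[CH:5](C(=C)C)[C-:6]=[NH2+:7]>>[H]/N=[CH:1]/[C:6]([NH2:7])=[CH:5]/C(=C)C`: C5 is a saturated carbon with one hydrogen, an isopropenyl group, C1 and C6. The class of this step gathers steps that start from one molecule, drawn from a public data set and recomputed alike, in each of which, as here, a carbon-carbon bond forms, a carbon-carbon bond breaks, a carbon-carbon single bond becomes a double bond and a carbon-nitrogen double bond becomes a single bond. Membership goes by the changing bonds and by which of them share an atom, not by what else the molecule bears; the largest member has 10 non-hydrogen atoms. What do the other reacting atoms carry? C1 has one hydrogen and a double bond to a nitrogen that bears one hydrogen of its own. C6 has no hydrogen and is joined to C5 and N7 alone. You also see two formal charges in this overall neutral molecule: C6 bears the negative one and N7, with its two hydrogens, the positive one. Which bonds change? C6-C1 forms and C5-C1 breaks, so C1 passes to the neighbouring carbon. C6-N7 drops to a single bond and C6-C5 rises to a double bond. At the saddle point, C1, C5 and C6 form a three-membered ring, and N7 lies outside it. And what do you find in the product? The formal charges are gone, and C6 now bears C1 and an amino group. Counted from the minimum at the reactant end of the path: electronic energies, gas phase, geometries from B3LYP-D3(BJ)/def2-SVP throughout. At M06-2X/def2-TZVP this step's barrier is 28.4 kcal/mol, at ωB97M-V/def2-TZVP 31.0 kcal/mol: a move by +2.6 kcal/mol. Its class, 137 steps computed alike, has a median of +2.1 kcal/mol for that change, with eight of ten from +1.2 kcal/mol to +2.8 kcal/mol: this step lies inside that span. The barrier at ωB97M-V/def2-TZVP of a next step computed alike is estimated by its barrier at M06-2X/def2-TZVP with the class's median added, give or take 0.9 kcal/mol: the sum lay that near in eight of ten or more of the steps counted. With nothing added this step's barrier at M06-2X/def2-TZVP lies 2.6 kcal/mol from the one at ωB97M-V/def2-TZVP; the class's median brings it to 30.5 kcal/mol, which is 0.5 kcal/mol off: within the allowance. This step is itself among the 137 steps counted.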